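`C[C@:9]1(c2ccc(C#N)cc2)[CH:4]=[CH:1][CH2:2][S:8]1(=O)=O>>C/[C:9](c1ccc(C#N)cc1)=[CH:4]\[CH:1]=[CH2:2].O=[S:8]=O`

`CC(C)C[C@@:9]1(C)[CH:4]=[CH:1][CH2:2][S:8]1(=O)=O>>CC(C)C/[C:9](C)=[CH:4]/[CH:1]=[CH2:2].O=[S:8]=O`

Taken from left to right as drawn, each of the two reactions is a cheletropic loss of sulfur dioxide from a 3-sulfolene to a diene.

Same in both reactions: the left-hand side is a single molecule, a five-membered ring of four carbons and one sulfur, and the right-hand side is two molecules, an open-chain diene and sulfur dioxide. Going round the ring on the left: C9, C4, C1, C2, S8, then back to C9, with a double bond between C4 and C1 and two oxygens on S8. On the right, S8 and its two oxygens make up the sulfur dioxide, and the four ring carbons make up the chain of the diene. For both members, C9-S8 and C2-S8 are lost. New on the right: C9-C4 rises to a double bond and C1-C2 rises to a double bond, while C4-C1 drops to a single bond.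

The changed group sits on C9, an atom whose bonds change: a 4-cyanophenyl group in the 4-cyanophenyl member, an isobutyl group in the isobutyl member, each sharing C9 with a methyl group. On the left, that puts the group directly on one end of the breaking C9-S8 bond. On the right, it stands directly on one end of the C9-C4 double bond, at a terminus of the diene. In the 4-cyanophenyl member a phenyl ring carbon is bonded to C9, and the cyano group sits further off, at the para position. In the isobutyl member a methylene carbon is bonded to C9, and the branch point sits one carbon further off.

The four numbers rest on the structures optimised at B3LYP-D3(BJ)/def2-SVP; the reaction energies compared are electronic ones, for the gas phase; right-hand side less left-hand side, taken between the separate, relaxed molecules of the two sides: that is either member's reaction energy; lower means more negative or less positive, and a lower member is named only where the two differ by more than 1.0 kcal/mol.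

At B3LYP/def2-SVP, -5.4 kcal/mol is computed as the reaction energy of the 4-cyanophenyl member, -1.5 kcal/mol as that of the isobutyl member: a difference of 3.9 kcal/mol, and the 4-cyanophenyl member lies lower.

The reaction energies at B3LYP-D3(BJ)/def2-SVP are 5.4 kcal/mol (the 4-cyanophenyl member) and 9.6 kcal/mol (the isobutyl member), so that the 4-cyanophenyl member lies 4.2 kcal/mol lower.

Run the isobutyl member's reaction forwards and the 4-cyanophenyl member's backwards, on paper: the energy of that exchange is the isobutyl member's reaction energy less the 4-cyanophenyl member's.

From B3LYP/def2-SVP to B3LYP-D3(BJ)/def2-SVP, +10.8 kcal/mol is the shift of the 4-cyanophenyl member's reaction energy and +11.1 kcal/mol that of the isobutyl member's; that takes the difference from +3.9 kcal/mol to +4.2 kcal/mol: a change of 0.3 kcal/mol.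

In this class, where 438 pairs of 294 reactions are counted, a pair's difference changes by a median of 0.4 kcal/mol, against 7.8 kcal/mol for a reaction energy alone, both as sizes; in eight pairs out of ten the change is 1.1 kcal/mol or less; ranking is possible at B3LYP/def2-SVP for 334 pairs: at B3LYP-D3(BJ)/def2-SVP the ranking comes out the same in 312, opposite in none, too close to call in 22; the pairs counted for the class include this pair.

In the case of one more pair from this class, estimate the difference at B3LYP-D3(BJ)/def2-SVP by the one at B3LYP/def2-SVP; eight times out of ten the two lie within 1.1 kcal/mol; the ranking is kept in 312 of 334 ranked pairs; for a single reaction energy the median shift is 7.8 kcal/mol: at least twice a difference's 0.4 kcal/mol; agreement between the two settings is counted; the accuracy of either level is a separate matter.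

In this pair the difference changes by 0.3 kcal/mol, within the rule's 1.1 kcal/mol; the 4-cyanophenyl member stays the lower member, at B3LYP/def2-SVP and at B3LYP-D3(BJ)/def2-SVP.

How often such an estimate holds was counted on some computed cases of the class; for further cases it may hold less often.

The reaction energies are better taken from ωB97M-V/def2-TZVP, which on the same geometries gives +13.7 kcal/mol for the 4-cyanophenyl member and +15.9 kcal/mol for the isobutyl member.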